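On the left of `C[C:1](C)(/[CH:6]=[CH:7]/c1cccc(C(F)(F)F)c1)[O:5][C:4]#[N:9]>>C[C:1](C)=[CH:6][C@H:7](c1cccc(C(F)(F)F)c1)[N:9]=[C:4]=[O:5]`, C1 carries two methyl groups and the oxygen O5, and O5 is tied to the cyano carbon C4, whose other end is the nitrogen N9. C1 is joined to C6, C6 is double-bonded to C7, and C7 bears a benzene ring with a trifluoromethyl group on it.

Read across the arrow, N9-C7 forms and O5-C1 breaks. C6-C7 drops to a single bond and C1-C6 rises to a double bond. C4-O5 rises to a double bond and N9-C4 drops to a double bond. The six atoms O5, C4, N9, C7, C6 and C1 make up the ring of the transition state. The step drawn here, read from left to right, is a [3,3]-sigmatropic rearrangement of an allylic cyanate or thiocyanate to an isocyanate or isothiocyanate.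

The forecaster expected one pericyclic transition state with no charged species and no intermediate. It reasoned that the two methyl groups on C1 should weaken the breaking carbon-oxygen bond. It argued that C1 should carry the slight positive charge of the transition state well. The forecaster judged that the aryl ring on C7 should steady any partial charge there. The trifluoromethyl group was thought to be too remote to matter. The forecaster concluded that the transition state should be easy to reach.

For the overall change, the forecaster reasoned that turning a cyanate into an isocyanate should release a lot of energy. The forecaster expected the lost conjugation between alkene and aryl ring to work against this. A trisubstituted product alkene should partly offset that loss. The forecaster concluded that the step should run clearly downhill.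

Now to the calculation. Unless something else is named, an energy here is an electronic energy at ωB97M-V/def2-TZVP on geometries from B3LYP-D3(BJ)/def2-SVP in the gas phase and a barrier is counted from the reactant at its lowest located minimum. The saddle point stands at a 15.4 kcal/mol barrier at ωB97M-V/def2-TZVP//B3LYP-D3(BJ)/def2-SVP in the gas phase, in electronic energy, above the reactant at its lowest located minimum. On the height of that climb, the blind forecast of 18.0 kcal/mol for the barrier in electronic energy above the reactant at its lowest located minimum at ωB97M-V/def2-TZVP//B3LYP-D3(BJ)/def2-SVP in the gas phase was 2.6 kcal/mol too high.

The path also has a start of its own, and the count from that end comes to a 15.4 kcal/mol barrier at ωB97M-V/def2-TZVP//B3LYP-D3(BJ)/def2-SVP in the gas phase, in electronic energy, above the minimum at the reactant end of the path.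

How far does the barrier depend on the method? Level after level on the same structures (the saddle point and the minima on both sides, from B3LYP-D3(BJ)/def2-SVP), the barrier in electronic energy above the reactant at its lowest located minimum in the gas phase reads 9.4 kcal/mol at B3LYP-D3(BJ)/def2-SVP, 8.7 kcal/mol at B3LYP-D3(BJ)/6-31G(d), 19.8 kcal/mol at M06-2X/6-31G(d), 14.6 kcal/mol at ωB97X-D/def2-TZVP and 15.4 kcal/mol at ωB97M-V/def2-TZVP. Each method can be held against the one that built the geometries. Set against B3LYP-D3(BJ)/def2-SVP, B3LYP-D3(BJ)/6-31G(d)//B3LYP-D3(BJ)/def2-SVP moves the barrier, counted from the reactant at its lowest located minimum, by 0.7 kcal/mol: the two values count as about the same; both barriers are in electronic energy in the gas phase. Next, set against B3LYP-D3(BJ)/def2-SVP, M06-2X/6-31G(d)//B3LYP-D3(BJ)/def2-SVP raises the barrier, counted from the reactant at its lowest located minimum, by 10.4 kcal/mol; both barriers are in electronic energy in the gas phase. Then, set against B3LYP-D3(BJ)/def2-SVP, ωB97X-D/def2-TZVP//B3LYP-D3(BJ)/def2-SVP raises the barrier, counted from the reactant at its lowest located minimum, by 5.2 kcal/mol; both barriers are in electronic energy in the gas phase.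

Where does the step lead? The step shows a reaction energy of -20.9 kcal/mol at ωB97M-V/def2-TZVP//B3LYP-D3(BJ)/def2-SVP in the gas phase, in electronic energy, between the minima at the two ends of the path. The calculation also has a reaction energy of -24.6 kcal/mol at B3LYP-D3(BJ)/def2-SVP in the gas phase, in electronic energy, between the minima at the two ends of the path. Another count gives a reaction energy of -21.3 kcal/mol at ωB97M-V/def2-TZVP//B3LYP-D3(BJ)/def2-SVP in the gas phase, in electronic energy, between the reactant and the product, each at its lowest located minimum. The blind forecast of -21.0 kcal/mol for the reaction energy in electronic energy between the reactant and the product, each at its lowest located minimum at ωB97M-V/def2-TZVP//B3LYP-D3(BJ)/def2-SVP in the gas phase was 0.3 kcal/mol too high, which counts as a hit.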